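What does "the barrier" mean for the step `CCC/[CH:4]=[CH:1]/[CH2:6][Si:9](F)(F)F>>CCC[C@@H:4]([CH:1]=[CH2:6])[Si:9](F)(F)F`, and which numbers can stand under that name for one and the same saddle point?

The bond Si9-C4 has to be made and the bond Si9-C6 has to be broken. In the drawn reactant, the silicon with its three fluorines is bonded to the methylene carbon C6, C6 is joined to C1, and C1 is joined by a double bond to C4, which bears the propyl chain. In the drawn product, the silicon is bonded to C4, and C6 is a terminal methylene end. The drawing moves the double bond as well: C1-C4 drops to a single bond and C6-C1 rises to a double bond. The step drawn here, read from left to right, is a 1,3-silyl shift of an allylsilane.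

Three questions are open. How high is the saddle point between these two structures? How far does that figure move with the kind of energy, and how far with the level of theory? Where does the step end, measured from its start?

An energy needs a convention, and here it is this: unless the sentence names something else, read every energy as electronic energy at ωB97M-V/def2-TZVP on geometries from B3LYP-D3(BJ)/def2-SVP in the gas phase and every barrier as measured from the reactant at its lowest located minimum. For this shift of the silicon, the calculation finds a barrier of 47.2 kcal/mol in electronic energy above the reactant at its lowest located minimum at ωB97M-V/def2-TZVP//B3LYP-D3(BJ)/def2-SVP in the gas phase.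

The bare electronic energy is the starting point for the other kinds. Zero-point energy is the vibrational energy that a structure keeps even in its lowest vibrational state. With this term the step has a barrier of 46.4 kcal/mol in electronic energy with zero-point energy above the reactant at its lowest located minimum at ωB97M-V/def2-TZVP//B3LYP-D3(BJ)/def2-SVP in the gas phase. The barrier, counted from the reactant at its lowest located minimum, moves by 0.8 kcal/mol when electronic energy with zero-point energy takes the place of electronic energy at B3LYP-D3(BJ)/def2-SVP in the gas phase: the two values count as about the same.

Enthalpy is the next kind, and the saddle point stands at a barrier of 45.9 kcal/mol in enthalpy above the reactant at its lowest located minimum at ωB97M-V/def2-TZVP//B3LYP-D3(BJ)/def2-SVP in the gas phase. The barrier, counted from the reactant at its lowest located minimum, falls by 1.3 kcal/mol when enthalpy takes the place of electronic energy at B3LYP-D3(BJ)/def2-SVP in the gas phase.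

Free energy comes next, and the calculation puts the step at a barrier of 47.9 kcal/mol in free energy (harmonic, 1 atm) above the reactant at its lowest located minimum at ωB97M-V/def2-TZVP//B3LYP-D3(BJ)/def2-SVP in the gas phase. The barrier, counted from the reactant at its lowest located minimum, moves by 0.7 kcal/mol when free energy (harmonic, 1 atm) takes the place of electronic energy at B3LYP-D3(BJ)/def2-SVP in the gas phase: the two values count as about the same.

The treatment of the low modes is the following choice, and it gives a barrier of 47.3 kcal/mol in free energy (low modes after Grimme, 1 atm) above the reactant at its lowest located minimum at ωB97M-V/def2-TZVP//B3LYP-D3(BJ)/def2-SVP in the gas phase. The barrier, counted from the reactant at its lowest located minimum, moves by 0.1 kcal/mol when free energy (low modes after Grimme, 1 atm) takes the place of electronic energy at B3LYP-D3(BJ)/def2-SVP in the gas phase: the two values count as about the same.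

The standard state remains. The harmonic treatment then gives a barrier of 47.9 kcal/mol in free energy (harmonic, 1 M) above the reactant at its lowest located minimum at ωB97M-V/def2-TZVP//B3LYP-D3(BJ)/def2-SVP in the gas phase. The treatment of the low modes gives a barrier of 47.3 kcal/mol in free energy (low modes after Grimme, 1 M) above the reactant at its lowest located minimum at ωB97M-V/def2-TZVP//B3LYP-D3(BJ)/def2-SVP in the gas phase.

Now the level of theory, on the same geometries. With the saddle point and the minima on both sides kept as optimised at B3LYP-D3(BJ)/def2-SVP, the barrier in electronic energy above the reactant at its lowest located minimum in the gas phase comes to 47.6 kcal/mol at B3LYP-D3(BJ)/def2-SVP, 43.5 kcal/mol at PBE0-D3(BJ)/def2-SVP, 48.2 kcal/mol at ωB97X-D/6-311+G(d,p), 46.6 kcal/mol at ωB97X-D/def2-SVP and 47.2 kcal/mol at ωB97M-V/def2-TZVP. Each of these can be set against the level of the geometry itself. In the first comparison, going from B3LYP-D3(BJ)/def2-SVP to PBE0-D3(BJ)/def2-SVP//B3LYP-D3(BJ)/def2-SVP, in electronic energy in the gas phase, lowers the barrier, counted from the reactant at its lowest located minimum, by 4.1 kcal/mol. In the second, going from B3LYP-D3(BJ)/def2-SVP to ωB97X-D/def2-SVP//B3LYP-D3(BJ)/def2-SVP, in electronic energy in the gas phase, moves the barrier, counted from the reactant at its lowest located minimum, by 1.0 kcal/mol: the two values count as about the same. In the third, going from B3LYP-D3(BJ)/def2-SVP to ωB97X-D/6-311+G(d,p)//B3LYP-D3(BJ)/def2-SVP, in electronic energy in the gas phase, moves the barrier, counted from the reactant at its lowest located minimum, by 0.6 kcal/mol: the two values count as about the same.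

That leaves the end of the step, with the silicon on C4. The path has a reaction energy that comes to 3.9 kcal/mol in electronic energy between the minima at the two ends of the path at B3LYP-D3(BJ)/def2-SVP in the gas phase. The path also has a reaction energy that comes to 5.0 kcal/mol in electronic energy between the minima at the two ends of the path at ωB97M-V/def2-TZVP//B3LYP-D3(BJ)/def2-SVP in the gas phase.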